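`O=C(C(F)(F)F)[C:1](/[CH:3]=[CH:8]\[CH:5]=[CH2:2])=[CH2:4]`

A trifluoroacetyl group sits on C1 in the step `O=C(C(F)(F)F)[C:1](/[CH:3]=[CH:8]\[CH:5]=[CH2:2])=[CH2:4]>>O=C(C(F)(F)F)[C:1]1=[CH:3][CH:8]=[CH:5][CH2:2][CH2:4]1`. As drawn, from left to right, this step is a 6 pi electrocyclic ring closure.

The reactant `O=C(C(F)(F)F)[C:1](/[CH:3]=[CH:8]\[CH:5]=[CH2:2])=[CH2:4]` is an open-chain trifluoromethyl ketone, and its carbonyl carbon is bonded to C1 of a chain of six carbons that runs C4, C1, C3, C8, C5, C2. Three double bonds alternate with two single bonds along this chain: C1-C4, C3-C8 and C2-C5 are drawn double, and C3-C1 and C5-C8 are drawn single. C1 and C5 are drawn cis across the C3-C8 double bond. The two ends of the chain, C2 and C4, are methylene carbons, each with two hydrogens and no other substituent. C1 carries no hydrogen, and C3, C8 and C5 carry one hydrogen each. The trifluoroacetyl group therefore stands next to the reacting end C4, and three carbons, C3, C8 and C5, lie between C1 and the other reacting end, C2. One new bond forms: C2-C4 closes between the two methylene ends. C1-C4, C3-C8 and C2-C5 each drop to a single bond, and C3-C1 and C5-C8 each rise to a double bond. No bond to hydrogen changes, and the carbonyl and trifluoromethyl groups take part in no bond change. The product `O=C(C(F)(F)F)[C:1]1=[CH:3][CH:8]=[CH:5][CH2:2][CH2:4]1` is new in its six-membered carbon ring: C1 is a ring carbon bearing the trifluoroacetyl group, and C2 and C4 are now neighbouring ring methylene carbons.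

Gas phase, electronic energies, barriers from the reactant at its lowest located minimum; the geometries come from B3LYP-D3(BJ)/def2-SVP. Between B3LYP/def2-SVP and B3LYP-D3(BJ)/def2-SVP this step's barrier moves by -1.6 kcal/mol: from 21.7 kcal/mol to 20.1 kcal/mol. That move has a median of -1.5 kcal/mol in its class (171 steps computed alike) and runs from -3.3 kcal/mol to -1.0 kcal/mol in eight of ten: this step lies inside that span. A next step of this class computed alike: its barrier at B3LYP/def2-SVP plus the class's median, give or take 1.8 kcal/mol, is what to expect at B3LYP-D3(BJ)/def2-SVP: it held in eight of ten or more of these steps. On this step itself 21.7 kcal/mol with the median added gives 20.2 kcal/mol, 0.1 kcal/mol from the 20.1 kcal/mol at B3LYP-D3(BJ)/def2-SVP: within that allowance.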